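On seeing `o1c(nnc1-c1c(COc2ccc(cc2)Cl)cccc1)Cc1[c:6]([Cl:1])nccc1.n1[n-:9]ccc1>>c1cn[n:9](-[c:6]2ncccc2Cc2oc(-c3ccccc3COc3ccc(Cl)cc3)nn2)c1.[Cl-:1]`, the forecaster thought that the ring nitrogen beside C6 could accept negative charge. The change drawn is an attack by an anion on a halogen-bearing aromatic carbon.

What can be read off the drawing? In the substrate C6 bears Cl1, and it sits in a six-membered ring with a nitrogen as its neighbour. The substrate holds a second chlorine on another ring, and that one stays in place in the product. C6-N9 forms and C6-Cl1 breaks. What has to be known beyond that? Two things: how high the barrier is, and how long these two bonds are at the transition state.

The barrier comes first. The forecaster judged pyrazolide to be a delocalised, fairly soft nucleophile, and it thought this should raise the barrier. It argued that the alkyl-type group on the ring carbon next to C6 should give no electronic help. The forecaster expected the two partners to be strongly bound before attack, with the anion held at the acidic methylene hydrogens and at aryl hydrogens. It reasoned that this attraction would have to be partly given up, so the barrier should be higher than a hard anion would show in the gas phase.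

Now the two bonds. The forecaster expected the step to release energy, with chloride the more stable anion in the gas phase. It reasoned that the transition state should be somewhat early on the leaving side. The forecaster argued that the nitrogen should be well engaged with C6 even so. It expected C6-Cl1 to be stretched at that point.

Those are expectations, and each one can be put to a number. Both energies and geometries are those of the neural network potential OrbMol v2. The scale is gas-phase electronic energy, from the two partners' complex.

What is the barrier? The calculation arrives at a barrier that comes to 12.9 kcal/mol. The blind forecast of 19.0 kcal/mol for the barrier lay 6.1 kcal/mol too high. Just one starting conformer and arrangement of the partners was followed.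

How much of each bond is present at the transition state? Bond orders (Wiberg) and charges come from GFN2-xTB. The optimised structure carries C6-N9 with a bond order of 0.41 at the saddle point and C6-Cl1 with a bond order of 0.90.

A bond order asks for a length beside it. For the new bond the product supplies the reference, with a C6-N9 separation of 1.43 Å in the path's last minimum. The saddle point has C6-N9 measuring 1.95 Å at the saddle. The guess of 1.85 Å for C6-N9 lay 0.10 Å too short.

What of the carbon-chlorine bond? The reactant shows C6-Cl1 of length 1.75 Å at the reactant end of the path, and the saddle point has C6-Cl1 of length 1.79 Å at the saddle. The forecast of 2.03 Å for C6-Cl1 turned out 0.24 Å too long. The potential was built to copy ωB97M-V with def2-TZVPD. To agree with DFT on steps of this kind, the energy of the saddle point was lowered by three tenths of a kcal/mol.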